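`C=C[N:3]=[N+:5]=[N-:7].C[C:4]#[C:8]c1ccccn1>>C=C[n:3]1[n:5][n:7][c:4](C)[c:8]1-c1ccccn1`

`C=C[N:3]=[N+:5]=[N-:7].C[C:4]#[C:8]c1cccnc1>>C=C[n:3]1[n:5][n:7][c:4](C)[c:8]1-c1cccnc1`

Taken from left to right as drawn, the one reaction is a 1,3-dipolar cycloaddition of an azide to an alkyne and so is the other.

The 2-pyridyl member and the 3-pyridyl member start from one and the same azide, a vinyl group on the chain N3, N5, N7. Its partner on the left-hand side is in each case an internal alkyne, with the triple bond C8-C4, a methyl group on C4 and a pyridine ring on C8. On the right-hand side of each stands one molecule, a triazole with a vinyl group on it. That five-membered ring has three nitrogens and two carbons. Its atoms run N3, N5, N7, C4, C8 and close back on N3. Two bonds are new on the right-hand side: N3-C8 and N7-C4. No bond is gone: the two atoms of C8-C4 stay joined, now inside the ring, and so do N5 and N7. The one thing changed between the members is where the pyridine ring carries its link to C8. In the 2-pyridyl member, the carbon bonded to C8 has the ring nitrogen right beside it; in the 3-pyridyl member, one ring carbon stands between the two. The pyridine ring sits directly on C8, an atom whose bonds change, on both sides of the arrow; its ring nitrogen is two bonds from C8 in the 2-pyridyl member and three in the 3-pyridyl member.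

The same structures, those optimised at B3LYP-D3(BJ)/def2-SVP, are used at both levels; either member's reaction energy is a difference between the separate, relaxed molecules of the two sides: right-hand side less left-hand side; which member has the lower, that is the more negative, reaction energy is said only for differences above 1.0 kcal/mol; the four reaction energies are electronic energies, computed for the gas phase.

The 2-pyridyl member has a reaction energy of -72.1 kcal/mol at B3LYP-D3(BJ)/def2-SVP, the 3-pyridyl member one of -67.8 kcal/mol: the 2-pyridyl member is lower in reaction energy by 4.3 kcal/mol.

At ωB97M-V/def2-TZVP, -71.7 kcal/mol is computed as the reaction energy of the 2-pyridyl member, -69.3 kcal/mol as that of the 3-pyridyl member, so that the 2-pyridyl member lies 2.4 kcal/mol lower.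

Run the 3-pyridyl member's reaction forwards and the 2-pyridyl member's backwards, on paper: the energy of that exchange is the 3-pyridyl member's reaction energy less the 2-pyridyl member's.

Putting ωB97M-V/def2-TZVP in place of B3LYP-D3(BJ)/def2-SVP shifts the 2-pyridyl member's reaction energy by +0.4 kcal/mol and the 3-pyridyl member's by -1.5 kcal/mol; that takes the difference from +4.3 kcal/mol to +2.4 kcal/mol: a change of 1.9 kcal/mol.

In this class, where 420 pairs of 327 reactions are counted, the median sizes are 0.6 kcal/mol for the shift of a reaction energy and 0.4 kcal/mol for the change of a difference; in eight pairs out of ten the change stays at 0.8 kcal/mol or less; 264 pairs can be ranked at B3LYP-D3(BJ)/def2-SVP, and at ωB97M-V/def2-TZVP the ranking is unchanged in 237, reversed in none and lost, as too close, in 27; that count includes this pair.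

If the pair is a new one of this class, take the difference at ωB97M-V/def2-TZVP to be its value at B3LYP-D3(BJ)/def2-SVP: within 0.8 kcal/mol of that value eight times out of ten; the lower member stays the lower in 237 of 264 pairs that can be ranked; single reaction energies are shifted more, but less than twice as much: 0.6 kcal/mol against 0.4 kcal/mol in the median; agreement between the two settings is counted; the accuracy of either level is a separate matter.

This pair: a change of 1.9 kcal/mol in the difference, outside the 0.8 kcal/mol that covers eight pairs in ten; at B3LYP-D3(BJ)/def2-SVP as at ωB97M-V/def2-TZVP, the lower reaction energy belongs to the 2-pyridyl member.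

How often such an estimate holds was counted on some computed cases of the class; for further cases it may hold less often.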